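`[Pd+:6]([c:8]1c(cc2ccccc2n1)C(=[O:4])/C=C/c1ccc(OC)c(OC)c1)(<-[P:2](C)(C)C)<-[OH:5][B-:7]([OH:1])([c:3]1cccs1)O`

A full answer begins with the parts that pass through unchanged: on both sides of this step the quinoline ring stays on the metal through C8, and its side chain, with the carbonyl at O4 and the dimethoxyphenyl ring, comes through untouched. The step is drawn as `[Pd+:6]([c:8]1c(cc2ccccc2n1)C(=[O:4])/C=C/c1ccc(OC)c(OC)c1)(<-[P:2](C)(C)C)<-[OH:5][B-:7]([OH:1])([c:3]1cccs1)O>>[Pd:6]([c:3]1sccc1)([c:8]1nc2ccccc2cc1C(/C=C/c1ccc(OC)c(c1)OC)=[O:4])(<-[OH:5][B:7](O)[OH:1])<-[P:2](C)(C)C`. The step is a transmetalation from boron to palladium. Pd6 carries trimethylphosphine through P2. Both geometries and energies were taken from OrbMol v2, a neural network potential. Besides P2, the drawing gives Pd6 the atoms C8 and O5, while B7 holds the thienyl carbon C3, O5 and two further hydroxyl groups, one of them carrying H1. C3 already touches Pd6 at the start, though the drawing shows no bond between the two. Pd6-C3 forms and C3-B7 breaks. Only this step of the coupling was computed, starting from the bound boronate.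

The forecaster, given the drawing alone, took the start for an internal ion pair, with a cationic square-planar palladium holding the anionic boronate through the bridging O5. It judged that C3 already leaned toward the metal opposite P2, that little reorganisation was needed, and that the step was mainly a slide of C3 from boron to palladium across the four-membered ring of Pd6, O5, B7 and C3. It reasoned that the electron-rich thiophene carbon next to sulfur would migrate readily and that the electron-poor quinolinyl group kept the metal electrophilic, though C3 had to end opposite a strongly donating phosphine, where the new bond gained less. It still committed to a low saddle point. It then weighed the collapse of charge separation, the return of boron to a neutral three-coordinate centre and a strong bond to palladium replacing a weakened bond to boron against the weak hold on the boric acid fragment and the strain of two neighbouring carbon ligands, and it settled on a clearly downhill step. A downhill step with a low barrier suggested to it a somewhat early saddle point, with the forming bond still longer than in the product and the breaking bond only partly stretched.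

The measure is gas-phase electronic energy, from the starting minimum, except where stated. The calculation places a saddle point 9.0 kcal/mol above the start in electronic energy and gives a free energy barrier of 8.6 kcal/mol at 298 K (low modes after Grimme). The path started from one initial conformer. The guess of 9.0 kcal/mol for the barrier in electronic energy met the computed value. The end lies 11.2 kcal/mol below the start in electronic energy, and the free energy of the step at 298 K comes to -11.4 kcal/mol. The profile also holds a barrier of 20.2 kcal/mol in electronic energy for the way back. On end minus start in electronic energy the forecaster named -15.0 kcal/mol, which is 3.8 kcal/mol too low. The potential was fitted to ωB97M-V in def2-TZVPD.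

The geometry is answered atom by atom, starting with the four neighbours of the metal. At the top of the barrier the four atoms on Pd6 pair off, C3 across from P2 and O5 across from C8. In the starting form Pd6-C3 is 2.37 Å, at the top of the barrier 2.15 Å, in the final form 2.05 Å. The forecast of 2.25 Å for the forming bond at the transition state proved 0.10 Å too long. The bond to boron comes next. C3-B7 passes from 1.66 Å in the starting form to 1.99 Å at the top of the barrier. On the breaking bond at the transition state the forecaster offered 1.90 Å, which is 0.09 Å too short. The sum of the three oxygen-boron-oxygen angles at B7 moves from 331° through 343° at the top of the barrier to 360°. The remaining values describe the ring of Pd6, O5, B7 and C3 and the bonds around it. At the top of the barrier the angle C3-Pd6-O5 comes to 77°; it is 68° in the starting form and 92° in the final form. Pd6-C8 is 1.96 Å at all three points, and in the starting form Pd6-O5 is 2.13 Å, at the top of the barrier 2.16 Å. A last contact links a hydroxyl group on boron to the carbonyl of the side chain. H1···O4 measures 2.4 Å at the top of the barrier, against 2.9 Å in the starting form and 1.9 Å in the final form.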